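The question is how high the barrier of this step stands, and which of several correct numbers deserves that name. As drawn, the step is `C[BH-:1](C)[N+:3](c1ccccc1)=[CH2:7]>>C[B:1](C)[N:3](c1ccccc1)[CH3:7]`. B1 carries two methyl groups, the hydrogen H1 and a formal negative charge. N3 carries a phenyl group and a formal positive charge, it is bonded to B1, and it is double-bonded to the methylene carbon C7. H1-C7 forms and B1-H1 breaks, and C7-N3 drops to a single bond.

As drawn, from left to right, this step is a hydride shift from boron to carbon in the Lewis adduct of a borane and an imine. The step starts from the Lewis adduct of the borane and the imine, and the B-N bond stays; this calculation treats that adduct alone, in the gas phase.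

The forecaster reasoned that the negative charge on boron should activate the hydride. It expected the positive charge on nitrogen to activate C7. It thought that the collapse of the charge separation would drive the step already at the transition state. It argued that the pinching of the angle at N3 and the bent path of H1 would work against this. The phenyl group should temper C7 slightly, and the methyl groups on B1 should do little for the boron anion. The forecaster concluded that the activation would outweigh these costs. For the overall change, the forecaster reasoned that a boron-hydrogen bond and the carbon-nitrogen pi bond would be traded for a strong carbon-hydrogen bond and a boron-nitrogen pi interaction. It mistakenly expected each exchange to favour the product, though a boron-nitrogen pi interaction is weaker than a carbon-nitrogen pi bond, and it expected the loss of the charge separation to favour the product too.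

Unless something else is named, an energy here is an electronic energy at ωB97M-V/def2-TZVP on geometries from B3LYP-D3(BJ)/def2-SVP in the gas phase, and a barrier is counted from the reactant at its lowest located minimum. The count begins with the bare electronic energy, where the calculation gives a 25.8 kcal/mol barrier in electronic energy above the reactant at its lowest located minimum at ωB97M-V/def2-TZVP//B3LYP-D3(BJ)/def2-SVP in the gas phase. The blind forecast of 12.0 kcal/mol for the barrier in electronic energy above the reactant at its lowest located minimum at ωB97M-V/def2-TZVP//B3LYP-D3(BJ)/def2-SVP in the gas phase came out 13.8 kcal/mol too low.

Now the kind of energy. Zero-point energy comes next, with a 24.2 kcal/mol barrier in electronic energy with zero-point energy above the reactant at its lowest located minimum at ωB97M-V/def2-TZVP//B3LYP-D3(BJ)/def2-SVP in the gas phase. Going from electronic energy to electronic energy with zero-point energy at B3LYP-D3(BJ)/def2-SVP in the gas phase lowers the barrier, counted from the reactant at its lowest located minimum, by 1.6 kcal/mol. The enthalpy of activation is the enthalpy of the transition state minus the enthalpy of the reactant. For this quantity the saddle point stands at a 24.2 kcal/mol barrier in enthalpy above the reactant at its lowest located minimum at ωB97M-V/def2-TZVP//B3LYP-D3(BJ)/def2-SVP in the gas phase. Free energy then yields a 23.9 kcal/mol barrier in free energy (harmonic, 1 atm) above the reactant at its lowest located minimum at ωB97M-V/def2-TZVP//B3LYP-D3(BJ)/def2-SVP in the gas phase. Going from electronic energy to free energy (harmonic, 1 atm) at B3LYP-D3(BJ)/def2-SVP in the gas phase lowers the barrier, counted from the reactant at its lowest located minimum, by 1.9 kcal/mol. A different treatment of the low modes brings a 24.0 kcal/mol barrier in free energy (low modes after Grimme, 1 atm) above the reactant at its lowest located minimum at ωB97M-V/def2-TZVP//B3LYP-D3(BJ)/def2-SVP in the gas phase. A change of standard state brings a 23.9 kcal/mol barrier in free energy (harmonic, 1 M) above the reactant at its lowest located minimum at ωB97M-V/def2-TZVP//B3LYP-D3(BJ)/def2-SVP in the gas phase. With both changes in place, the computed value is a 24.0 kcal/mol barrier in free energy (low modes after Grimme, 1 M) above the reactant at its lowest located minimum at ωB97M-V/def2-TZVP//B3LYP-D3(BJ)/def2-SVP in the gas phase.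

From where is the climb counted? Each value so far starts at the reactant in its lowest minimum. The minimum at the reactant end of the path is a starting point of its own, and from there the calculation has a 24.9 kcal/mol barrier in electronic energy above the minimum at the reactant end of the path at ωB97M-V/def2-TZVP//B3LYP-D3(BJ)/def2-SVP in the gas phase.

Where does the step lead? The path shows a reaction energy of -38.4 kcal/mol in electronic energy between the minima at the two ends of the path at B3LYP-D3(BJ)/def2-SVP in the gas phase. The path also shows a reaction energy of -38.3 kcal/mol in electronic energy between the minima at the two ends of the path at ωB97M-V/def2-TZVP//B3LYP-D3(BJ)/def2-SVP in the gas phase. The step has a reaction energy of -37.7 kcal/mol in electronic energy between the separate, relaxed molecules of the two sides at ωB97M-V/def2-TZVP//B3LYP-D3(BJ)/def2-SVP in the gas phase. The blind forecast of -38.0 kcal/mol for the reaction energy in electronic energy between the separate, relaxed molecules of the two sides at ωB97M-V/def2-TZVP//B3LYP-D3(BJ)/def2-SVP in the gas phase came out 0.3 kcal/mol too low, which counts as a hit.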